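Which bonds have to be made and which broken in `Clc1ccc([C:8]#[CH:7])cc1.C[S:5][OH:4]>>C[S@@:5]([C:8](c1ccc(Cl)cc1)=[CH2:7])=[O:4]`? The step drawn here, read from left to right, is a syn addition of a sulfenic acid to an alkyne over five centres, giving the vinyl sulfoxide. You make C7-H4 and C8-S5, and you break O4-H4. What are the two molecules on the left? One is an aryl alkyne, a benzene ring with a chlorine para to the alkyne. Its alkyne is terminal: C7 is the end carbon and carries one hydrogen, and C8 is bonded to the ring. The other is methanesulfenic acid, in which S5 holds a methyl group and O4, and O4 holds H4. Where does H4 go? It passes from O4 to C7, and C7 becomes a methylene end with two hydrogens. What does C8 carry on the right? It bears the aryl ring, S5 and C7. C7-C8 is a triple bond on the left and a double bond on the right. And the sulfur? In the product, S5 has three neighbours, the methyl carbon, C8 and O4, and the drawing gives it a defined configuration. Its bond to oxygen, single in the acid, is drawn double in the sulfoxide. One level serves throughout, B3LYP-D3(BJ)/def2-SVP, and the energies are electronic; a solvent model enters by single points alone, on the geometries optimised in the gas phase; the zero of every barrier is the separated molecules. For this step a barrier of 6.3 kcal/mol in the gas phase stands beside one of 8.1 kcal/mol in a conductor-like polarizable continuum model of toluene: a change of +1.8 kcal/mol. Taking the 338 counted steps of the class together, the same change of medium shifts the barrier by +1.8 kcal/mol in the median, and by +1.4 kcal/mol to +2.1 kcal/mol in eight of ten; this step is one of the counted; it lies within that span. For a further step that belongs to this class, the estimate of the barrier in the conductor-like model of toluene is the value in the gas phase plus 1.8 kcal/mol, plus or minus 0.4 kcal/mol (so far does the span reach from its median); the margin is as wide as the shift scatters in the class and says nothing of a model's accuracy. For the step at hand, 6.3 kcal/mol plus 1.8 kcal/mol gives 8.1 kcal/mol, the very value computed in the conductor-like model of toluene, to the tenth; had nothing been added, 1.8 kcal/mol would lie between the two.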